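The bonds to be made and broken are read off the reaction `C[N:5]1C[C@H:8]1[C:6]#N>>C[N+:5]1([C:6]#N)C[CH-:8]1`: N5-C6 is made and C8-C6 is broken. What changes in this step is this: a carbon-nitrogen bond forms and a carbon-carbon bond breaks; the class of this step holds steps that start from one molecule, taken from two public data sets and computed anew, that share one pattern of such changes with it. The class takes in which changing bonds share an atom and leaves out all else in a structure; in size the members go up to 10 non-hydrogen atoms. The reactant, `C[N:5]1C[C@H:8]1[C:6]#N`, is a three-membered ring built from N5, C8 and one methylene carbon, and it is neutral, with no formal charge on any atom. N5 carries a methyl group and is bonded to both ring carbons. C8 carries one hydrogen and the cyano group, which is attached through its carbon, C6, and ends in a nitrogen joined to C6 by a triple bond. C8 is drawn as a stereocentre. C6 is the atom common to both changing bonds: it is bonded to C8 in the reactant and to N5 in the product, and N5 and C8 are neighbours in the ring. At the saddle point the reacting atoms N5, C6 and C8 form a ring of three atoms. The product, `C[N+:5]1([C:6]#N)[CH-:8]C1`, has the cyano group on N5, which now bears four carbon substituents and a formal positive charge; C8, bonded to N5, the methylene carbon and its hydrogen, bears a formal negative charge. Electronic energies in the gas phase, barriers from the minimum at the reactant end of the path; both levels on geometries from B3LYP-D3(BJ)/def2-SVP. -0.8 kcal/mol: by so much this step's barrier moves from B3LYP/def2-SVP, 81.9 kcal/mol, to B3LYP-D3(BJ)/def2-SVP, 81.1 kcal/mol. Eight of ten of the 297 steps of its class computed alike show a move between -1.0 kcal/mol and +0.4 kcal/mol, with a median of -0.3 kcal/mol: this step lies inside that span. In the median the class hardly moves, by -0.3 kcal/mol: what matters is the allowance; take the barrier at B3LYP/def2-SVP of a next step computed alike and add the median of its class; the barrier at B3LYP-D3(BJ)/def2-SVP should lie within 0.7 kcal/mol of that: of the steps counted, eight of ten or more bear that out. This step's own two misses: 0.8 kcal/mol with nothing added, 0.5 kcal/mol with the median added (81.6 kcal/mol against 81.1 kcal/mol); the second is within the allowance. This step is one of the 297 steps counted.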